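`[CH:2]#[N+:7][NH-:3].C[C:1](C)=[CH:4]C=O>>C[C:1]1(C)[CH:2]=[N:7][NH:3][C@H:4]1C=O`

`[CH:2]#[N+:7][NH-:3].COC(=O)[CH:4]=[C:1](C)C>>COC(=O)[C@@H:4]1[NH:3][N:7]=[CH:2][C:1]1(C)C`

One class holds both reactions shown: taken from left to right as drawn, either one is a 1,3-dipolar cycloaddition of a nitrile imine to an alkene.

The formyl member and the methoxycarbonyl member share the nitrile imine on the left-hand side: C2 carries one hydrogen and a triple bond to N7, N7 carries a positive formal charge, and N3 carries one hydrogen and a negative formal charge. Beside it stands an alkene with a double bond between C1 and C4, where C1 bears two methyl groups and C4 one hydrogen. The right-hand side of each reaction is one molecule, a five-membered ring running through C1, C2, N7, N3 and C4. Two bonds are new there: C2-C1 and N3-C4. No link between two atoms is gone. C1-C4 drops to a single bond, C2-N7 is drawn as a double bond, and the formal charges on N7 and N3 are absent. The one group that is changed is the substituent on C4: a formyl group in the formyl member, a methoxycarbonyl group in the methoxycarbonyl member. On the left-hand side it stands on C4 as an alkene carbon; on the right-hand side it stands on C4 as a ring carbon bonded to N3 and C1. Its carbonyl carbon is thus attached directly to an atom whose bonds change.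

The four numbers rest on the structures optimised at B3LYP-D3(BJ)/def2-SVP; right-hand side less left-hand side, taken between the separate, relaxed molecules of the two sides: that is either member's reaction energy; reaction energies are ranked with their signs, the more negative being the lower, and not ranked at 1.0 kcal/mol or less apart; only the level changes; the reaction energies stay electronic and in the gas phase. At B3LYP/def2-SVP the formyl member shows a reaction energy of -48.5 kcal/mol, the methoxycarbonyl member one of -49.4 kcal/mol: too close to call, the difference being 0.9 kcal/mol. The formyl member has a reaction energy of -55.4 kcal/mol at B3LYP-D3(BJ)/def2-SVP, the methoxycarbonyl member one of -57.1 kcal/mol; the methoxycarbonyl member's reaction energy is the lower of the two, by 1.7 kcal/mol. The methoxycarbonyl member's reaction energy less the formyl member's equals the energy of an exchange on paper, in which the methoxycarbonyl member's reaction runs forwards and the formyl member's backwards. On going from B3LYP/def2-SVP to B3LYP-D3(BJ)/def2-SVP the reaction energy of the formyl member shifts by -6.9 kcal/mol, the one of the methoxycarbonyl member by -7.7 kcal/mol; with its sign, the difference is -0.9 kcal/mol before and -1.7 kcal/mol after the change, 0.8 kcal/mol apart. For this class the count runs over 149 pairs, which draw on 178 reactions: the median sizes are 7.2 kcal/mol for the shift of a reaction energy and 0.6 kcal/mol for the change of a difference; in eight pairs out of ten the change stays at 1.2 kcal/mol or less; 101 pairs can be ranked at B3LYP/def2-SVP, and at B3LYP-D3(BJ)/def2-SVP the ranking is unchanged in 89, reversed in 2 and lost, as too close, in 10; this pair is one of the pairs counted for the class. Given a further pair from this class, the difference at B3LYP/def2-SVP serves as the estimate at B3LYP-D3(BJ)/def2-SVP, to within 1.2 kcal/mol eight times out of ten; the lower member stays the lower in 89 of 101 pairs that can be ranked; one reaction energy alone shifts by 7.2 kcal/mol in the median, at least double the 0.6 kcal/mol of a difference; the accuracy of either level is not what these counts test. The rule, applied to this pair, misses by 0.8 kcal/mol, within the 1.2 kcal/mol allowed; at B3LYP/def2-SVP no lower member can be named, while at B3LYP-D3(BJ)/def2-SVP the methoxycarbonyl member lies lower.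

How often such an estimate holds was counted on some computed cases of the class; for further cases it may hold less often.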